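The reaction as drawn is `COC(=O)[C:10]1=[C:7](C(C)=O)[N:5](C)[C:9](=[O:1])[C:4]1=[O:8]>>COC(=O)[C:10](/[C:7](C(C)=O)=[N:5]/C)=[C:4]=[O:8].[C-:9]#[O+:1]`. Around the reacting atoms, the reactant `COC(=O)[C:10]1=[C:7](C(C)=O)[N:5](C)[C:9](=[O:1])[C:4]1=[O:8]` carries three substituents: a methyl ester group on C10, an acetyl group on C7 and a methyl group on N5. The two remaining ring atoms, C9 and C4, bear no substituent beyond their carbonyl oxygens, O1 on C9 and O8 on C4. The ring of the reactant is five-membered and runs from N5 through C9, C4, C10 and C7 back to N5, with one carbon-carbon double bond in it, C10-C7. The two carbonyl carbons are neighbours: C9 is joined to N5 on one side and to C4 on the other, and C4 is joined to C10. The acetyl-bearing C7 is the ring neighbour of N5, and the ester-bearing C10 is the ring neighbour of C4. Each of the two atoms that lose C9 therefore has a substituted ring carbon next to it.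

The step drawn here, read from left to right, is a loss of carbon monoxide from a pyrrole-2,3-dione to an imidoylketene.

The carbon C9 leaves the ring with its oxygen O1, and this takes two bond breaks: N5-C9 breaks and C9-C4 breaks. No bond forms between atoms that were apart in the reactant, and the ring opens to a chain. Of the electrons of the two lost bonds, one pair is taken up along that chain, and the other leaves as the lone pair on C9. N5-C7 rises to a double bond, which gives the imine unit of `C/[N:5]=[C:7](\C(C)=O)[C:10](=[C:4]=[O:8])C(=O)OC`, with the methyl group on N5 and the acetyl group on C7. C10-C7 drops to a single bond. C4-C10 rises to a double bond, so that C10, C4 and O8 stand in a row as the ketene unit, and C10 bears the ester group and the imine carbon C7. The departing fragment `[C-:9]#[O+:1]` is carbon monoxide: C9-O1, a double bond in the reactant, is drawn there as a triple bond, with a formal negative charge on C9 and a formal positive charge on O1. All three substituents stay on the atoms that bear them in the reactant.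

A bond's progress is the share made of its change in Wiberg bond order from end to end of the path; the energies, electronic, in the gas phase, at B3LYP-D3(BJ)/def2-SVP, count from the minimum at the reactant end of the path. 43.5 kcal/mol is the barrier, +34.9 kcal/mol the reaction energy. The saddle point in numbers: N5-C9 2.12 Å (bond order 0.29) and C9-C4 2.32 Å (bond order 0.21). At the saddle point the two breaking bonds have come 75% of their way on the mean; its class, 49 steps computed alike, has a median of 75%, with eight of ten from 71% to 78%: this step lies inside that span. Halved at the median of their reaction energies, +39.7 kcal/mol, these steps show a median of 73% at the saddle points of the less uphill half and of 75% in the other half: in this class the bonds have come less far at the saddle points of the less uphill steps; this step is of the less uphill half. Three classes computed alike, in the order of their median reaction energies, each with that median and with the median of how far the bonds have come at its saddle points: 223 steps of the kind a 1,3-dipolar cycloaddition of a nitrone to an alkyne: -43.3 kcal/mol, 31%; 97 steps of the kind a transfer of two hydrogens from an amine borane to a carbonyl group: -15.3 kcal/mol, 38%; this step's own class, 49 steps: +39.7 kcal/mol, 75%. On the same geometries the more reliable ωB97M-V/def2-TZVP gives this step a reaction energy of +25.4 kcal/mol. At ωB97M-V/def2-TZVP the median reaction energy for this step's class would be about +31 kcal/mol in place of +39.7 kcal/mol.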